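The question: for the step below, how high is the barrier at the level of its own geometry, and what do three other levels give for the same saddle point?

In `FC(F)(F)[C@@H:3]([CH:4]=[CH2:8])[CH2:9][C:1](c1ccccc1)=[CH2:6]>>FC(F)(F)/[CH:3]=[CH:4]\[CH2:8][CH2:6][C:1](c1ccccc1)=[CH2:9]`, C3 carries the trifluoromethyl group and one hydrogen, and it is bonded to C4 of a vinyl group whose methylene end is C8. C3 is also bonded to the methylene carbon C9, and C9 is bonded to C1, which bears the phenyl group and the methylene end C6.

Comparing the two sides, C8-C6 forms and C3-C9 breaks. C4-C3 rises to a double bond, and so does C9-C1. C8-C4 drops to a single bond, and C1-C6 drops to a single bond. As drawn, from left to right, this step is a Cope rearrangement.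

The saddle point and the minima on both sides were optimised at B3LYP-D3(BJ)/def2-SVP, and each other level is a single point on those geometries. At the saddle point the reacting atoms form a ring of six atoms, in the shape of a boat. How high is the barrier on these geometries, and what number does each single point put on it?

What follows is electronic energy at B3LYP-D3(BJ)/def2-SVP in the gas phase wherever nothing else is named, with each barrier counted from the reactant at its lowest located minimum. The calculation arrives at a barrier in electronic energy above the reactant at its lowest located minimum at B3LYP-D3(BJ)/def2-SVP in the gas phase that comes to 38.9 kcal/mol. Next stands a barrier in electronic energy above the reactant at its lowest located minimum at B3LYP-D3(BJ)/6-31G(d)//B3LYP-D3(BJ)/def2-SVP in the gas phase that comes to 38.2 kcal/mol. Then comes a barrier in electronic energy above the reactant at its lowest located minimum at PBE0-D3(BJ)/def2-TZVP//B3LYP-D3(BJ)/def2-SVP in the gas phase that comes to 41.4 kcal/mol. The remaining single point yields a barrier in electronic energy above the reactant at its lowest located minimum at M06-2X/def2-TZVP//B3LYP-D3(BJ)/def2-SVP in the gas phase that comes to 44.2 kcal/mol.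

Now the two sides of the step, with the levels in the same order. For these the calculation has a reaction energy in electronic energy between the separate, relaxed molecules of the two sides at B3LYP-D3(BJ)/def2-SVP in the gas phase that comes to 2.5 kcal/mol. Next stands a reaction energy in electronic energy between the separate, relaxed molecules of the two sides at B3LYP-D3(BJ)/6-31G(d)//B3LYP-D3(BJ)/def2-SVP in the gas phase that comes to 2.3 kcal/mol. Then comes a reaction energy in electronic energy between the separate, relaxed molecules of the two sides at PBE0-D3(BJ)/def2-TZVP//B3LYP-D3(BJ)/def2-SVP in the gas phase that comes to 3.4 kcal/mol. The remaining single point yields a reaction energy in electronic energy between the separate, relaxed molecules of the two sides at M06-2X/def2-TZVP//B3LYP-D3(BJ)/def2-SVP in the gas phase that comes to 4.3 kcal/mol.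

What does each single point do to the barrier, measured against the level of the geometry? Going from B3LYP-D3(BJ)/def2-SVP to B3LYP-D3(BJ)/6-31G(d)//B3LYP-D3(BJ)/def2-SVP, in electronic energy in the gas phase, moves the barrier, counted from the reactant at its lowest located minimum, by 0.7 kcal/mol, which counts as about the same. Next, going from B3LYP-D3(BJ)/def2-SVP to PBE0-D3(BJ)/def2-TZVP//B3LYP-D3(BJ)/def2-SVP, in electronic energy in the gas phase, raises the barrier, counted from the reactant at its lowest located minimum, by 2.5 kcal/mol. Finally, going from B3LYP-D3(BJ)/def2-SVP to M06-2X/def2-TZVP//B3LYP-D3(BJ)/def2-SVP, in electronic energy in the gas phase, raises the barrier, counted from the reactant at its lowest located minimum, by 5.3 kcal/mol.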